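I start with what is drawn. The reactant is `[H]/N=C1\C[C:8](C)=[N:1][N:4]=[C:2]1C`. It is a ring of six atoms. C8 carries a methyl group and has a methylene carbon next to it. C8 is doubly bonded to N1. N1 is singly bonded to N4. N4 is doubly bonded to C2. C2 carries a methyl group too, and its other ring neighbour is the carbon that bears the imine group with its hydrogen on nitrogen.

Now the product, `[H]/N=C1\C[C-:8](C)[N+:1]2=[N:4][C@:2]12C`. C2-N1 forms. N1, N4 and C2 are then joined to one another. C8 is drawn with a negative formal charge, N1 with a positive one. C8-N1 drops to a single bond. C2-N4 drops to a single bond. The bond between the two nitrogens is drawn double. At the saddle point the reacting atoms form a ring of three atoms.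

I fix the convention once: what follows is electronic energy at B3LYP-D3(BJ)/def2-SVP in the gas phase wherever nothing else is named, with each barrier counted from the minimum at the reactant end of the path. The geometries of the saddle point and of both minima were found there. The other levels are single points on them.

What do I want to know? How high is the barrier at the geometry's own level? What do the other two levels make of the same saddle point? How far does the number move from one level to the next?

I commit to the barriers. The calculation gives them side by side: on the geometries optimised at B3LYP-D3(BJ)/def2-SVP, the saddle point's and those of the minima on both sides, the barrier in electronic energy above the minimum at the reactant end of the path in the gas phase comes to 73.6 kcal/mol at B3LYP/def2-SVP, 74.9 kcal/mol at ωB97M-V/def2-TZVP and 74.0 kcal/mol at B3LYP-D3(BJ)/def2-SVP.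

Next the reaction energies. At the geometry's own level the calculation gives a reaction energy of 71.3 kcal/mol in electronic energy between the minima at the two ends of the path at B3LYP-D3(BJ)/def2-SVP in the gas phase. With the same functional, taken without the correction term, it gives a reaction energy of 71.0 kcal/mol in electronic energy between the minima at the two ends of the path at B3LYP/def2-SVP//B3LYP-D3(BJ)/def2-SVP in the gas phase. With the other functional it gives a reaction energy of 72.7 kcal/mol in electronic energy between the minima at the two ends of the path at ωB97M-V/def2-TZVP//B3LYP-D3(BJ)/def2-SVP in the gas phase.

Then the shifts of the barrier, in that same order of levels. By the calculation, going from B3LYP-D3(BJ)/def2-SVP to B3LYP/def2-SVP//B3LYP-D3(BJ)/def2-SVP, in electronic energy in the gas phase, moves the barrier, counted from the minimum at the reactant end of the path, by 0.3 kcal/mol, which counts as about the same. By the calculation again, going from B3LYP-D3(BJ)/def2-SVP to ωB97M-V/def2-TZVP//B3LYP-D3(BJ)/def2-SVP, in electronic energy in the gas phase, moves the barrier, counted from the minimum at the reactant end of the path, by 1.0 kcal/mol, which counts as about the same.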